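I start with the drawing. The azide `[N-:9]=[N+:4]=[N:5]c1ccc(C(F)(F)F)cc1` carries its aryl ring on N5, and that ring has a trifluoromethyl group at the far end. N4 sits in the middle with the formal plus, N9 at the end with the formal minus. The alkene `[CH2:8]=[CH:1]C` has a methyl group on C1 and a plain methylene end at C8. The product `C[C@H:1]1[CH2:8][N:9]=[N:4][N:5]1c1ccc(C(F)(F)F)cc1` tells me what closes. N5-C1 forms. N9-C8 forms. C1-C8 drops to a single bond, and so does N4-N5. The reacting atoms N5, N4, N9, C8 and C1 make a ring of five at the saddle point.

How high is the climb? The forecaster reasoned that the trifluoromethyl group would pull down the acceptor orbital of the azide and help somewhat. It thought that propene, with only a weak donor methyl group, should leave the addition sluggish. For the reaction energy the forecaster argued that two new sigma bonds should outweigh the pi bonding given up. It expected the lost stabilisation of the azide to temper that gain.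

Now I need an energy, and I fix my convention: unless something else is named, an energy here is an electronic energy at ωB97M-V/def2-TZVP on geometries from B3LYP-D3(BJ)/def2-SVP in the gas phase, and a barrier is counted from the separated molecules. For this saddle point I get a barrier of 18.6 kcal/mol in electronic energy above the separated molecules at ωB97M-V/def2-TZVP//B3LYP-D3(BJ)/def2-SVP in the gas phase. On the height, the blind forecast of 19.0 kcal/mol for the barrier in electronic energy above the separated molecules at ωB97M-V/def2-TZVP//B3LYP-D3(BJ)/def2-SVP in the gas phase lies 0.4 kcal/mol over the calculated value and counts as a hit. The other side of the path comes next, with a reaction energy of -31.9 kcal/mol in electronic energy between the separate, relaxed molecules of the two sides at ωB97M-V/def2-TZVP//B3LYP-D3(BJ)/def2-SVP in the gas phase. The blind forecast of -31.0 kcal/mol for the reaction energy in electronic energy between the separate, relaxed molecules of the two sides at ωB97M-V/def2-TZVP//B3LYP-D3(BJ)/def2-SVP in the gas phase lies 0.9 kcal/mol over the calculated value and counts as a hit.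

Next question: from where do I count? The same saddle point also shows a barrier of 23.2 kcal/mol in electronic energy above the complex of the two partners at ωB97M-V/def2-TZVP//B3LYP-D3(BJ)/def2-SVP in the gas phase. At the level of the geometries, counted from the complex of the two partners the barrier in electronic energy at B3LYP-D3(BJ)/def2-SVP in the gas phase is 5.9 kcal/mol higher than counted from the separated molecules. Keep basis-set superposition in mind: with a double-zeta basis, partners that sit close use each other's basis functions, so the complex and the saddle point both come out a few kcal/mol too low relative to the separated molecules.

Then I change the level and leave the geometries alone. I find that keeping the structures of the saddle point and of the minima on both sides as B3LYP-D3(BJ)/def2-SVP gave them, the barrier in electronic energy above the separated molecules in the gas phase is 12.2 kcal/mol at B3LYP-D3(BJ)/def2-SVP, 20.8 kcal/mol at M06-2X/def2-TZVP, 12.2 kcal/mol at PBE0-D3(BJ)/def2-SVP, 14.9 kcal/mol at PBE0-D3(BJ)/def2-TZVP and 18.6 kcal/mol at ωB97M-V/def2-TZVP. As for the single shifts, set against B3LYP-D3(BJ)/def2-SVP, M06-2X/def2-TZVP//B3LYP-D3(BJ)/def2-SVP raises the barrier, counted from the separated molecules, by 8.6 kcal/mol, both in electronic energy in the gas phase. With the other functional in the same basis, set against B3LYP-D3(BJ)/def2-SVP, PBE0-D3(BJ)/def2-SVP//B3LYP-D3(BJ)/def2-SVP moves the barrier, counted from the separated molecules, by 0.0 kcal/mol, which counts as about the same, both in electronic energy in the gas phase. With its triple-zeta basis, set against B3LYP-D3(BJ)/def2-SVP, PBE0-D3(BJ)/def2-TZVP//B3LYP-D3(BJ)/def2-SVP raises the barrier, counted from the separated molecules, by 2.6 kcal/mol, both in electronic energy in the gas phase.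

The medium comes at the end. For toluene, going from the gas phase to a conductor-like polarizable continuum model of toluene at B3LYP-D3(BJ)/def2-SVP, in electronic energy, moves the barrier, counted from the separated molecules, by 0.5 kcal/mol, which counts as about the same. For acetonitrile, going from the gas phase to a conductor-like polarizable continuum model of acetonitrile at B3LYP-D3(BJ)/def2-SVP, in electronic energy, moves the barrier, counted from the separated molecules, by 0.8 kcal/mol, which counts as about the same.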